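The question is which bonds change between the two sides of `c1ccc([C@@H:4]2[CH:6]=[CH:2][S:9]2)nc1>>c1ccc(/[CH:4]=[CH:6]/[CH:2]=[S:9])nc1`.

A pyridine ring, attached through the carbon beside its nitrogen, and one hydrogen sit on C4, the saturated ring carbon bonded to S9; C6 and C2 carry one hydrogen each, and S9 carries no substituent. As drawn, from left to right, this step is a four-electron ring opening of a 2H-thiete.

The molecule on the left is a four-membered ring of three carbons and one sulfur, holding one carbon-carbon double bond and bearing the pyridine ring as its one substituent. Its saturated carbon is a stereocentre as drawn. The molecule on the right is an open-chain thioaldehyde: a chain of three carbons with the pyridine ring at one end and a carbon-sulfur double bond at the other.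

One bond is gone on the product side: S9-C4 breaks. No pair of atoms that stands apart on the left is bonded on the right. S9 and C4, ring neighbours on the left, stand at the two ends of the open chain on the right, with C6 and C2 between them. Along that chain, C2-C6 drops to a single bond, C6-C4 rises to a double bond, and S9-C2 rises to a double bond. The drawn stereocentre at C4 is absent on the right, where C6-C4 is drawn trans.

The class is one in which one molecule becomes another; a reaction energy here is the product side's energy less the reactant side's, taken between the reactant and the product, each at its lowest located minimum; energies, geometries and harmonic frequencies alike come from B3LYP-D3(BJ)/def2-SVP, gas phase; 298.15 K, every species an ideal gas at 1 atm; the entropy term means minus the temperature times the entropy of the product side less that of the reactant side, so lost entropy shows as a plus. For this step the calculation gives a reaction energy of -14.3 kcal/mol in electronic energy and of -14.5 kcal/mol in free energy: its correction is -0.2 kcal/mol. -0.6 kcal/mol is the entropy term by itself: with the count of molecules unchanged, translation carries over and rotation nearly so; the rest of the correction, +0.4 kcal/mol, is zero-point energy and thermal enthalpy. Over all 17,607 computed steps in which one molecule becomes another, whatever their class, none larger than 26 non-hydrogen atoms, the middle one of the corrections is +0.1 kcal/mol; four in five stay between -1.6 kcal/mol and +3.1 kcal/mol; without a class to go by, the rule by the count of molecules gives the estimate: the electronic reaction energy itself, with a margin of 3.0 kcal/mol. -1.0 kcal/mol is the median correction of 106 counted steps of this one class; four in five of them lie from -1.6 kcal/mol to -0.2 kcal/mol; the step told here stands at the upper end of that range. The reaction energy in free energy of a further step of this class is estimated as its electronic reaction energy less 1.0 kcal/mol, the margin being 0.8 kcal/mol (how far that range reaches from its median: at least four in five of the counted steps stay within that margin); such a margin covers the correction alone and says nothing of how accurate either reaction energy is; the class's margin, 0.8 kcal/mol, is more than half of its median correction's 1.0 kcal/mol: the class's rule tells the sign of the correction rather than its size. Here the rule by the count of molecules leaves -14.3 kcal/mol as it stands, and the calculation gives -14.5 kcal/mol: a gap of 0.2 kcal/mol, inside that rule's margin of 3.0 kcal/mol. By the class's median, -14.3 kcal/mol less 1.0 kcal/mol, the estimate for this step is -15.3 kcal/mol: a gap of 0.8 kcal/mol to the computed -14.5 kcal/mol, inside the class's margin of 0.8 kcal/mol; here the rule by the count of molecules comes nearer. With the geometries unchanged, a better level, ωB97M-V/def2-TZVP, gives this step an electronic reaction energy of -6.6 kcal/mol.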